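`C[S:5][O:6][C:7]1([C:3]#[C:1]c2ccc(C#N)cc2)CCC1`

The bonds that have to be made and broken are C1-S5, which forms, and C7-O6, which breaks, in the reaction `C[S:5][O:6][C:7]1([C:3]#[C:1]c2ccc(C#N)cc2)CCC1>>C[S@:5](=[O:6])[C:1](c1ccc(C#N)cc1)=[C:3]=[C:7]1CCC1`. The step drawn here, read from left to right, is a [2,3]-sigmatropic rearrangement of a propargylic sulfenate to an allenyl sulfoxide. In the reactant `C[S:5][O:6][C:7]1([C:3]#[C:1]c2ccc(C#N)cc2)CCC1`, S5 carries a methyl group and a single bond to O6, and it has no bond to C1. O6 links S5 to C7, a quaternary carbon of a cyclobutane ring, two of whose other bonds go to the two ring methylene carbons beside it. C7 also carries C3, and C3 is joined by a triple bond to C1. C1 bears a benzene ring, and the cyano group sits on that ring para to C1. The two atoms of the new bond, C1 and S5, stand at the opposite ends of the chain C1, C3, C7, O6, S5. In the product `C[S@:5](=[O:6])[C:1](=[C:3]=[C:7]1CCC1)c1ccc(C#N)cc1`, S5 bears the methyl group, O6 and C1, and it is drawn with a defined configuration. O6-S5 rises to a double bond. C3-C7 rises to a double bond, and C1-C3, triple in the reactant, is drawn double, with C3 as the central carbon of an allene. C1, one end of that allene, now bears S5 and the cyanophenyl ring; C7, the other end, is a ring carbon with no oxygen on it. On geometries from B3LYP-D3(BJ)/def2-SVP throughout: electronic energies in the gas phase, with barriers from the reactant at its lowest located minimum. The barrier of this step: 21.3 kcal/mol at B3LYP-D3(BJ)/def2-SVP; 21.6 kcal/mol at ωB97M-V/def2-TZVP; the move, +0.3 kcal/mol. Among the 138 steps of its class computed alike the median move is +1.5 kcal/mol; between -0.5 kcal/mol and +4.0 kcal/mol lie eight of ten: this step lies inside that span. In size the class's median move, +1.5 kcal/mol, stays under the allowance, so the allowance matters more; for a next step computed alike expect the barrier at ωB97M-V/def2-TZVP within 2.5 kcal/mol of its barrier at B3LYP-D3(BJ)/def2-SVP plus the class's median: of the steps counted, eight of ten or more bear that out. If nothing is added, this step's barrier at B3LYP-D3(BJ)/def2-SVP is 0.3 kcal/mol off the one at ωB97M-V/def2-TZVP; with the median added the sum reads 22.8 kcal/mol and misses by 1.2 kcal/mol: within the allowance; on this step the median added makes the miss larger, not smaller. The 138 steps counted include this step.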